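`CC(C)[C:1](C)=[C:3]=O.C1CC1[CH:9]=[O:8]>>CC(C)[C@@:1]1(C)[C:3](=O)[O:8][C@@H:9]1C1CC1`

`CC(C)[C:1](C)=[C:3]=O.CC(C)[CH:9]=[O:8]>>CC(C)[C@@:1]1(C)[C:3](=O)[O:8][C@@H:9]1C(C)C`

Taken from left to right as drawn, the one reaction is a [2+2] cycloaddition of a ketene with a carbonyl compound to a beta-lactone and so is the other.

One group tells the two drawings apart: the group on C9 is a cyclopropyl ring in the cyclopropyl member and an isopropyl group in the isopropyl member. On the left-hand side of each reaction stand two molecules. One is the same ketene in both, with a methyl and an isopropyl group on C1, C1 doubly bonded to C3, and C3 doubly bonded to its oxygen. The other is an aldehyde, with C9 doubly bonded to O8 and carrying one hydrogen and the varied group. On the right-hand side stands a single molecule with a four-membered ring. Two bonds are new there: C1-C9 and C3-O8 form, and these close the ring. Two double bonds are gone: C1-C3 drops to a single bond, and C9-O8 drops to a single bond. The varied group sits directly on C9 on each side, so it is attached to an atom whose bonds change. On the left-hand side it is bonded to the aldehyde carbon; on the right-hand side it is bonded to a ring carbon, with C1 and O8 as the ring neighbours of C9.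

Either member's reaction energy is a difference between the separate, relaxed molecules of the two sides: right-hand side less left-hand side; the level B3LYP-D3(BJ)/def2-SVP and electronic energy are common to the four reaction energies; lower means further towards the negative; at 1.0 kcal/mol or less apart, two reaction energies are too close to call; in the solvent model no structure is relaxed again: reactants and products stand as optimised in the gas phase.

In the gas phase the reaction energy of the cyclopropyl member is -32.3 kcal/mol and that of the isopropyl member -35.0 kcal/mol; the difference comes to 2.7 kcal/mol, and the lower value belongs to the isopropyl member.

In a conductor-like polarizable continuum model of acetonitrile the cyclopropyl member shows a reaction energy of -32.2 kcal/mol, the isopropyl member one of -35.2 kcal/mol, so that the isopropyl member lies 3.0 kcal/mol lower.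

The isopropyl member's reaction energy less the cyclopropyl member's equals the energy of an exchange on paper, in which the isopropyl member's reaction runs forwards and the cyclopropyl member's backwards.

The cyclopropyl member's reaction energy shifts by +0.1 kcal/mol between the gas phase and the conductor-like model of acetonitrile; the isopropyl member's shifts by -0.2 kcal/mol; the difference was -2.7 kcal/mol and becomes -3.0 kcal/mol: a change of 0.3 kcal/mol.

Within the class (461 counted pairs from 357 reactions), a reaction energy shifts by 0.5 kcal/mol in the median, a difference by 0.3 kcal/mol (sizes only); eight in ten differences change by 0.8 kcal/mol at most; a lower member can be named in the gas phase in 393 pairs: in the conductor-like model of acetonitrile the same member is lower in 383, the other in none, and the call is too close in 10; that count includes this pair.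

If the pair is a new one of this class, take the difference as it stands in the gas phase and use that value in the conductor-like model of acetonitrile: eight pairs out of ten stay within 0.8 kcal/mol; of the 393 ranked pairs the ranking survives in 383; for a single reaction energy the median shift is 0.5 kcal/mol, above the difference's 0.3 kcal/mol yet under two times that; agreement between the two settings is counted; the accuracy of the continuum model is a separate matter.

The rule, applied to this pair, misses by 0.3 kcal/mol, within the 0.8 kcal/mol allowed; and the isopropyl member keeps the lower reaction energy from the gas phase to the conductor-like model of acetonitrile.

How often such an estimate holds was counted on some computed cases of the class; for further cases it may hold less often.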